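Start with the two molecules as drawn. The first, `N#C[C:2]#[N+:3][O-:9]`, is a short chain: C2 carries a cyano group and is triply bonded to N3, which bears a formal positive charge, and N3 holds O9 with its formal negative charge. The second, `C[N:1](C)/[CH:7]=[CH:5]/C=O`, has a double bond between C7 and C5; C7 carries the dimethylamino nitrogen N1, and C5 carries the aldehyde group. The two substituents stand trans across that double bond.

The product is `C[N:1](C)[C@H:7]1[C:2](C#N)=[N:3][O:9][C@@H:5]1C=O`. It holds a ring of five atoms in which C7 is joined to C2 and C5 to O9. Two bonds form: C2-C7 forms, and O9-C5 forms. C2-N3 drops to a double bond. C7-C5 drops to a single bond. The amino group stays on C7 and the aldehyde on C5, and the cyano group remains on C2.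

At the saddle point, five of the six labelled atoms form a ring, and N1 stands outside it on C7; the aldehyde's carbonyl group is s-cis to the reacting C7-C5 double bond. All structures, the saddle point and the minima on both sides, were optimised at B3LYP-D3(BJ)/def2-SVP in the gas phase, and the other levels are energies taken on those structures.

How high is the barrier for bringing these two molecules together? And how far does the answer depend on which level is asked? A word on the convention comes ahead of any energy: energies are given in electronic energy at B3LYP-D3(BJ)/def2-SVP in the gas phase, unless something else is named, and a barrier is counted from the separated molecules.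

For the climb itself, keeping the structures of the saddle point and of the minima on both sides as B3LYP-D3(BJ)/def2-SVP gave them, the barrier in electronic energy above the separated molecules in the gas phase is 14.2 kcal/mol at B3LYP-D3(BJ)/def2-SVP, 16.2 kcal/mol at B3LYP-D3(BJ)/def2-TZVP and 14.7 kcal/mol at PBE0-D3(BJ)/def2-SVP.

Now the energy of the whole step. The geometry's own level has a reaction energy in electronic energy between the separate, relaxed molecules of the two sides at B3LYP-D3(BJ)/def2-SVP in the gas phase that comes to -24.2 kcal/mol. With the next basis set comes a reaction energy in electronic energy between the separate, relaxed molecules of the two sides at B3LYP-D3(BJ)/def2-TZVP//B3LYP-D3(BJ)/def2-SVP in the gas phase that comes to -21.6 kcal/mol. The third level yields a reaction energy in electronic energy between the separate, relaxed molecules of the two sides at PBE0-D3(BJ)/def2-SVP//B3LYP-D3(BJ)/def2-SVP in the gas phase that comes to -30.5 kcal/mol.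

That leaves the shifts of the barrier against the geometry's own level, in the same order. In electronic energy in the gas phase, the change from B3LYP-D3(BJ)/def2-SVP to B3LYP-D3(BJ)/def2-TZVP//B3LYP-D3(BJ)/def2-SVP raises the barrier, counted from the separated molecules, by 2.0 kcal/mol. In electronic energy in the gas phase, the change from B3LYP-D3(BJ)/def2-SVP to PBE0-D3(BJ)/def2-SVP//B3LYP-D3(BJ)/def2-SVP moves the barrier, counted from the separated molecules, by 0.5 kcal/mol, which counts as about the same. Outside that comparison, ωB97M-V/def2-TZVP, which benchmarks usually find more accurate, gives this step a reaction energy of -37.5 kcal/mol on the same geometries.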